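Take the bonds that have to be made and broken in this step, and name them by their atom labels as you read: `C[C@H](C1CC1)[c:3]1[n:9][s:2][c:7](=O)[o:6]1>>C[C@H](C1CC1)[C:3]#[N+:9][S-:2].O=[C:7]=[O:6]`. As drawn, from left to right, this step is a loss of carbon dioxide from a 1,3,4-oxathiazol-2-one to a nitrile sulfide. Which bonds are gone on the right? C3-O6 breaks and S2-C7 breaks. Which are new? No new pair of atoms is joined on the product side, but C7-O6 rises to a double bond, and you will find C3-N9 drawn there as a triple bond. Now the molecules. On the left you have one molecule, built on a five-membered ring. The ring runs C3, N9, S2, C7, O6 and closes back on C3. What sits at the reacting atoms? C7 carries a further oxygen outside the ring, as a carbonyl group, and C3 carries a side chain: a carbon with one hydrogen, a methyl group and a cyclopropyl group. N9 and S2 carry no substituent. On the right you have two molecules. One is the nitrile sulfide, its chain ending C3, N9, S2, with a formal positive charge on N9 and a formal negative charge on S2. The other is carbon dioxide, with C7 double-bonded to O6 and to the carbonyl oxygen. The geometries come from B3LYP-D3(BJ)/def2-SVP and stay the same at both levels; the energies are electronic, in the gas phase; a reaction energy is the difference between the separate, relaxed molecules of the two sides. This step's reaction energy is 11.9 kcal/mol at B3LYP/def2-SVP and 16.1 kcal/mol at B3LYP-D3(BJ)/def2-SVP; the shift is +4.2 kcal/mol. For this class (261 counted steps), shifts run from +4.5 kcal/mol to +5.3 kcal/mol in eight cases of ten, with a median of +4.8 kcal/mol; this step is among those counted and lies under that span. For a further step of this class, add 4.8 kcal/mol to its reaction energy at B3LYP/def2-SVP to estimate the one at B3LYP-D3(BJ)/def2-SVP, give or take 0.5 kcal/mol (how far the span above reaches from its median); the margin tells how well the one level can stand in for the other in this class, not how accurate either is. Worked on this step, 11.9 kcal/mol plus 4.8 kcal/mol makes 16.7 kcal/mol, against 16.1 kcal/mol at B3LYP-D3(BJ)/def2-SVP; 0.6 kcal/mol apart, outside the margin.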